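Only the structures were open to the forecaster, with the bonds that change, the level, the medium and the question asked; no number of the calculation was. The reaction as drawn is `[C@@H:1]1(Oc2ccccc2Cc2ccccc2)[C@@H:6]([O:7][C:5](=[O:9])C)[C@@H](O)[C@H](O)[C@H](C1)CO>>[OH:9][C:5](=[O:7])C.[CH:6]1=[C:1](Oc2c(Cc3ccccc3)cccc2)C[C@H](CO)[C@@H](O)[C@@H]1O`. As drawn, the step is a loss of acetic acid from an acetate.

In the reactant the acetate oxygen O7 is bonded to the ring carbon C6, and the neighbouring ring carbon C1 bears the aryloxy group and H1. The carbocycle of the reactant has six ring atoms. Between the two sides O9-H1 forms, while O7-C6 and C1-H1 break. C5-O9 falls to a single bond, C5-O7 turns into a double bond and C6-C1 gains double-bond character. The aryloxy group stays on C1 in the ring product.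

The forecaster pictured O9 reaching across to take H1 from C1 as O7-C6 broke, all in one concerted step. It expected the carbon-oxygen bond to stretch ahead of the hydrogen transfer. C6 should then carry some cationic character, and the departing acetate should carry negative charge. A secondary centre should support this charge better than a primary one, which should lower the barrier relative to simple primary acetates. The forecaster thought that the hydroxyl-bearing carbon next to C6 would withdraw electrons and raise the barrier somewhat. The aryloxy group on C1 should also withdraw inductively, but it should make H1 a little more acidic. Its lone pair should begin to conjugate with the developing double bond, which would help. The forecaster reasoned that the entropy gain would be small in a tight cyclic transition state. The free energy barrier should therefore lie close to the enthalpic one. The forecaster expected H1 to sit roughly between C1 and O9. It argued that the acidified hydrogen and the strongly basic acetate oxygen would carry the transfer fairly far.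

Coordinates and energies were taken from OrbMol v2, a neural network potential. The potential was trained to match ωB97M-V with def2-TZVPD. A small network trained on like steps at the potential's target DFT level corrected the electronic energies. Barriers count from the minimum on the reactant side, in gas-phase free energy (1 atm, 298 K, low modes treated after Grimme). This step carries a 2.7 kcal/mol reaction energy from one end of the path to the other, where the products remain together as one complex. The calculation arrives at an activation barrier of 41.9 kcal/mol. The blind guess of 44.0 kcal/mol for the barrier turned out 2.1 kcal/mol too high. A single starting conformer stands behind the barrier.

GFN2-xTB yielded the bond orders, of Wiberg's kind. The two bonds to H1 show a bond order of 0.49 for C1-H1 in the transition state and a bond order of 0.30 for O9-H1. The carbon-oxygen bond at C6 shows a bond order of 0.21 for O7-C6. Within the acetate group the calculation finds a bond order of 1.41 for C5-O9 and a bond order of 1.48 for C5-O7. The ring bond between the two carbons comes to a bond order of 1.34 for C6-C1.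

In the geometries, the carbon-oxygen bond at C6 appears as O7-C6 measuring 1.44 Å at the start of the path and O7-C6 measuring 2.18 Å at the transition state. For the hydrogen on C1, the optimised structures have C1-H1 of length 1.09 Å at the start of the path and C1-H1 measuring 1.28 Å in the transition state. The guess of 1.31 Å for C1-H1 was 0.03 Å too long. At O9 the computed distances are O9-H1 measuring 0.98 Å at the path's end and O9-H1 measuring 1.41 Å at the saddle point. The guess of 1.30 Å for O9-H1 came out 0.11 Å too short. A hydrogen bond that is not drawn joins a hydroxyl hydrogen to O7 in the transition structure and at the end. The drawing leaves out a hydrogen bond from a hydroxyl hydrogen to O9, present at the start. The correction enters the electronic energy only, and the thermal terms are the potential's own.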